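`c1ccc([N+:6](=[CH2:8])[O-:4])cc1.C[CH:3]=[CH2:5]>>C[C@@H:3]1[O:4][N:6](c2ccccc2)[CH2:8][CH2:5]1`

`c1ccc([N+:6](=[CH2:8])[O-:4])cc1.CO[CH:3]=[CH2:5]>>CO[C@H:3]1[O:4][N:6](c2ccccc2)[CH2:8][CH2:5]1`

Read from left to right, both reactions drawn here are of one class: each is a 1,3-dipolar cycloaddition of a nitrone to an alkene.

The single change between the two structures is the group on C3 of the alkene: a methyl group in the methyl member and, in the methoxy member, a methoxy group joined to C3 through its oxygen atom. The nitrone is the same molecule in both reactions. Its N6 carries a phenyl ring and a formal positive charge, O4 is singly bonded to N6 and carries a formal negative charge, and N6 is doubly bonded to the methylene carbon C8. In each alkene, C3 bears one hydrogen and is doubly bonded to the terminal methylene carbon C5. Two new bonds form, C8-C5 and O4-C3, and no bond breaks as drawn. C8-N6 drops to a single bond, and C5-C3 drops to a single bond. The changed group stands directly on a reacting atom: C3 is the atom that takes up the new bond to O4. Each product is a saturated ring of five atoms, running O4, N6, C8, C5, C3, with the formal charges gone and the phenyl ring on N6. In the product of the methyl member, C3 holds the methyl group; in that of the methoxy member, C3 holds the methoxy group, and two oxygen atoms are bonded to it.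

Both members' barriers are counted from the separated molecules; one set of geometries, from the gas phase, serves both media; electronic energy and the level B3LYP-D3(BJ)/def2-SVP apply to every barrier here; at 1.0 kcal/mol or less a gap counts as too close to call. The members are compared by their endo transition states, and the exo ones are left out. In the gas phase one finds a barrier of 4.5 kcal/mol for the methyl member and of 2.0 kcal/mol for the methoxy member, a gap of 2.5 kcal/mol with the methoxy member as the lower. In a conductor-like polarizable continuum model of acetonitrile, the methyl member has a barrier of 6.7 kcal/mol and the methoxy member one of 4.3 kcal/mol; between the two lies a gap of 2.4 kcal/mol, the methoxy member being the lower. The barriers move by +2.2 kcal/mol for the methyl member and by +2.3 kcal/mol for the methoxy member between the gas phase and the conductor-like model of acetonitrile; the gap, the methoxy member's barrier less the methyl member's, goes from -2.5 kcal/mol to -2.4 kcal/mol: a move of 0.1 kcal/mol. Taking the counted pairs of the class together, 348 pairs of 443 reactions, the same change of medium moves a barrier by 3.1 kcal/mol in the median and a pair's gap by 0.5 kcal/mol, sizes without sign; eight of ten gaps move by 1.0 kcal/mol or less; of the 252 pairs whose gap is called in the gas phase, the order in the conductor-like model of acetonitrile is the same in 222, the reverse in 2 and too close to call in 28; the class's count takes in this pair too. As for a further pair of this class, what the gap is in the gas phase serves as the estimate in the conductor-like model of acetonitrile, and eight of ten stay within 1.0 kcal/mol of that; a single barrier is another matter: its median move, 3.1 kcal/mol, is at least twice the gap's, 0.5 kcal/mol; what is counted is what the change of medium does to a pair's gap, not the error of the continuum model. This pair's own move of the gap, 0.1 kcal/mol, lies within the 1.0 kcal/mol that covers eight cases of ten; and the order stands: the lower barrier is the methoxy member's in the gas phase and in the conductor-like model of acetonitrile.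

How often such an estimate holds was counted on some computed cases of the class; for further cases it may hold less often.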